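The question: how high is the barrier of the step `[H]/N=[C:4]1\[N:8]=[CH:3]O[C:1]1=C>>C=[C:1]1O[C@H:3]1[N:8]=[C:4]=N`, how long are the changing bonds at its transition state, and where on the path does that transition state lie?

The forecaster could see the structures and the bonds that change, and it could see no number of the calculation. The drawing gives this much. The reactant is a five-membered ring of C4, N8, C3, the ring oxygen and C1. C1 carries an exocyclic methylene, C4 carries an exocyclic imine nitrogen, and N8 is doubly bonded to C3. In the product, C1, the oxygen and C3 make up a three-membered ring that keeps the methylene on C1. C3 now carries N8, and C4 stands outside the ring, doubly bonded to both of its nitrogens. So C1-C3 forms, C1-C4 breaks, C4-N8 rises to a double bond and C3-N8 drops to a single bond.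

The forecaster pictured C1 moving by two positions along the ring, from C4 over to C3. It judged the reactant to be a delocalized ring with conjugation running through the exocyclic imine and the methylene. It thought the product the poorer structure, a three-membered oxygen ring carrying a cumulated chain. It expected the step to be strongly uphill. The forecaster reasoned that such a step should have a transition state resembling the product more than the reactant. It argued that breaking a ring carbon-carbon bond should bring no strong new stabilization until the new ring is essentially closed. It inferred a figure for the barrier from this argument. It expected C1-C3 to be fairly far toward its final length at the transition state. It expected C1-C4 to be stretched well beyond a normal single bond and to stay somewhat shorter than C1-C3. The forecaster concluded that the transition state should be late.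

Now the calculation. For the energies, barriers are counted from the minimum at the reactant end of the path; unless something else is named they are given in electronic energy, in the gas phase, at ωB97M-V/def2-TZVP//B3LYP-D3(BJ)/def2-SVP. Two energies frame this step, and the first belongs to its two ends: the calculation gives a reaction energy of 40.1 kcal/mol in electronic energy between the minima at the two ends of the path at ωB97M-V/def2-TZVP//B3LYP-D3(BJ)/def2-SVP in the gas phase. Between those two minima lies a 98.4 kcal/mol barrier in electronic energy above the minimum at the reactant end of the path at ωB97M-V/def2-TZVP//B3LYP-D3(BJ)/def2-SVP in the gas phase. The blind forecast of 46.0 kcal/mol for the barrier in electronic energy above the minimum at the reactant end of the path at ωB97M-V/def2-TZVP//B3LYP-D3(BJ)/def2-SVP in the gas phase came out 52.4 kcal/mol too low.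

The saddle point itself has a single imaginary frequency of 903i cm-1. In that motion, C1-C3 makes up 37% of the stretching of the two forming and breaking bonds in the imaginary mode, and C1-C4 makes up 63% of the stretching of the two forming and breaking bonds in the imaginary mode.

Next come the distances, bond by bond. The new bond ends with C1-C3 measuring 1.44 Å at the product end of the path, and the optimised saddle point has C1-C3 measuring 1.66 Å at the transition state. The forecast of 2.00 Å for C1-C3 came out 0.34 Å too long. The breaking bond starts with C1-C4 measuring 1.49 Å at the reactant end of the path, and the saddle point has C1-C4 measuring 1.92 Å at the transition state. The forecast of 1.95 Å for C1-C4 came out 0.03 Å too long, which counts as a hit.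

What remains is the position of the saddle point on the path, and for that the electrons have to be followed. Here the bond orders are of Wiberg's kind, in the IAO basis and the charges are IAO charges, at B3LYP-D3(BJ)/def2-SVP. The three carbons can be read in turn. The path starts with a charge of 0.16 e on C1 at the reactant end of the path and reaches a charge of 0.10 e on C1 at the transition state. Next stands a charge of 0.23 e on C4 at the reactant end of the path, which becomes a charge of 0.32 e on C4 at the transition state. For the remaining carbon the values are a charge of 0.23 e on C3 at the reactant end of the path and a charge of 0.27 e on C3 at the transition state.

The bonds at the carbon that moves show C1-C3 with a bond order of 0.59 and C1-C4 with a bond order of 0.42. The bonds at the nitrogen in the ring show C4-N8 with a bond order of 1.43 and C3-N8 with a bond order of 1.23. The path runs in one stage, and along the path C1-C4 and C1-C3 change together. The two forming and breaking bonds have made 60% of their change in bond order on average at the transition state, with a synchronicity of 1.00 at the transition state. As to the place of the saddle point on the path, the blind forecast that the transition state would be late does not hold: the transition state is central.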